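A: Start with what sits on the reacting atoms in `FC(F)(F)O[CH2:4][C:1][Cl:7]>>FC(F)(F)O/[CH:4]=[CH:1]\[Cl:7]`. C4 bears the oxygen of the trifluoromethoxy group, a hydrogen and H4; its neighbour C1 bears Cl7 and, as drawn, makes only two bonds.

B: And on the right side of the arrow?

A: C1 now holds Cl7 and the former H4, while C4 holds the oxygen and one hydrogen. H4-C1 forms, H4-C4 breaks, and C4-C1 rises to a double bond.

B: So one hydrogen changes carbon. What do we call that?

A: As drawn, from left to right, this step is a 1,2-shift of hydrogen in a singlet carbene.

B: Two questions, then. How high is the climb to the saddle point, and how many different numbers can carry the name of its barrier?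

A: We need a convention before any number. What follows is electronic energy at ωB97M-V/def2-TZVP on geometries from B3LYP-D3(BJ)/def2-SVP in the gas phase wherever nothing else is named, with each barrier counted from the reactant at its lowest located minimum.

B: Then begin with the bare number.

A: The calculation finds a barrier in electronic energy above the reactant at its lowest located minimum at ωB97M-V/def2-TZVP//B3LYP-D3(BJ)/def2-SVP in the gas phase that comes to 9.2 kcal/mol.

B: That counts electronic energy alone. What happens as the other terms come in, one kind at a time?

A: Zero-point energy comes next, and the step shows a barrier in electronic energy with zero-point energy above the reactant at its lowest located minimum at ωB97M-V/def2-TZVP//B3LYP-D3(BJ)/def2-SVP in the gas phase that comes to 7.3 kcal/mol.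

B: Enthalpy?

A: The enthalpy of activation is the enthalpy of the saddle point minus that of the reactant, each being electronic energy plus zero-point energy, thermal energy and the pressure-volume term. The step has a barrier in enthalpy above the reactant at its lowest located minimum at ωB97M-V/def2-TZVP//B3LYP-D3(BJ)/def2-SVP in the gas phase that comes to 7.1 kcal/mol.

B: And free energy?

A: The harmonic treatment yields a barrier in free energy (harmonic, 1 atm) above the reactant at its lowest located minimum at ωB97M-V/def2-TZVP//B3LYP-D3(BJ)/def2-SVP in the gas phase that comes to 7.9 kcal/mol.

B: Now the low modes.

A: Their separate treatment brings a barrier in free energy (low modes after Grimme, 1 atm) above the reactant at its lowest located minimum at ωB97M-V/def2-TZVP//B3LYP-D3(BJ)/def2-SVP in the gas phase that comes to 7.7 kcal/mol.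

B: And the standard state?

A: Harmonic modes at the other standard state give a barrier in free energy (harmonic, 1 M) above the reactant at its lowest located minimum at ωB97M-V/def2-TZVP//B3LYP-D3(BJ)/def2-SVP in the gas phase that comes to 7.9 kcal/mol, and the low-mode treatment there gives a barrier in free energy (low modes after Grimme, 1 M) above the reactant at its lowest located minimum at ωB97M-V/def2-TZVP//B3LYP-D3(BJ)/def2-SVP in the gas phase that comes to 7.7 kcal/mol.

B: Keep the geometries and change the level of theory. What does the electronic barrier do then?

A: The barrier in electronic energy above the reactant at its lowest located minimum in the gas phase, always with the saddle point and the minima on both sides as optimised at B3LYP-D3(BJ)/def2-SVP, comes to 9.3 kcal/mol at B3LYP-D3(BJ)/def2-SVP, 10.3 kcal/mol at B3LYP/6-31G(d), 9.1 kcal/mol at M06-2X/6-31G(d), 8.5 kcal/mol at ωB97X-D/def2-SVP and 9.2 kcal/mol at ωB97M-V/def2-TZVP.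

B: How do the shifts against the level of the geometries look?

A: Set against B3LYP-D3(BJ)/def2-SVP, M06-2X/6-31G(d)//B3LYP-D3(BJ)/def2-SVP moves the barrier, counted from the reactant at its lowest located minimum, by 0.2 kcal/mol, which counts as about the same, both in electronic energy in the gas phase. Set against B3LYP-D3(BJ)/def2-SVP, ωB97X-D/def2-SVP//B3LYP-D3(BJ)/def2-SVP moves the barrier, counted from the reactant at its lowest located minimum, by 0.8 kcal/mol, which counts as about the same, both in electronic energy in the gas phase.

B: Where does the step lead?

A: The path shows a reaction energy in electronic energy between the minima at the two ends of the path at B3LYP-D3(BJ)/def2-SVP in the gas phase that comes to -60.0 kcal/mol.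

B: The step has a reaction energy in electronic energy between the minima at the two ends of the path at ωB97M-V/def2-TZVP//B3LYP-D3(BJ)/def2-SVP in the gas phase that comes to -56.8 kcal/mol.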